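`C/[N+:2]([CH2-:7])=[CH:5]\[C:8](C)=O.CO[C:4]#[CH:3]>>CO[C:4]1=[CH:3][CH2:7][N:2](C)[C@@H:5]1[C:8](C)=O`

`C/[N+:2]([CH2-:7])=[CH:5]\[C:8](C)=O.c1ccc([C:4]#[CH:3])nc1>>C[N:2]1[CH2:7][CH:3]=[C:4](c2ccccn2)[C@@H:5]1[C:8](C)=O`

The pair shown is made of two reactions of a single class: from left to right as drawn, a 1,3-dipolar cycloaddition of an azomethine ylide to an alkyne each time.

The methoxy member and the 2-pyridyl member have the same azomethine ylide on the left-hand side: N2 bears a formal positive charge and a double bond to C5, C7 is a methylene end with a formal negative charge, and C5 carries an acetyl group through C8. Beside the ylide stands a terminal alkyne with the triple bond C4-C3, in which C3 bears hydrogen. The right-hand side of each reaction is a single molecule with a five-membered ring. Its ring atoms are N2, C7, C3, C4 and C5. Two bonds form in each reaction: C5-C4 and C7-C3. On the right-hand side, C4-C3 is a double bond, N2 is joined to C5 by a single bond, and both formal charges are gone. No pair of atoms bonded on the left-hand side is parted on the right-hand side. The one changed group stands on C4. In the methoxy member it is a methoxy group, bonded to C4 through oxygen; in the 2-pyridyl member it is a 2-pyridyl group, bonded to C4 through the ring carbon beside the ring nitrogen. On each side of the reaction this group sits directly on C4, an atom whose bonds change.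

The level B3LYP-D3(BJ)/def2-SVP and electronic energy are common to the four reaction energies; one definition serves both members: right-hand side less left-hand side, taken between the separate, relaxed molecules of the two sides; structures are not part of the comparison: reactants and products are the gas-phase ones in both media; which member has the lower, that is the more negative, reaction energy is said only for differences above 1.0 kcal/mol.

The reaction energies in the gas phase are -79.4 kcal/mol (the methoxy member) and -76.0 kcal/mol (the 2-pyridyl member); the methoxy member's reaction energy is the lower of the two, by 3.4 kcal/mol.

The methoxy member's reaction energy in a conductor-like polarizable continuum model of toluene amounts to -76.6 kcal/mol, the 2-pyridyl member's to -72.6 kcal/mol; the two differ by 4.0 kcal/mol, with the methoxy member the lower.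

On paper, the 2-pyridyl member's reaction forwards and the methoxy member's backwards add up to an exchange, whose energy is the 2-pyridyl member's reaction energy less the methoxy member's.

Between the gas phase and the conductor-like model of toluene the shifts in reaction energy are +2.8 kcal/mol for the methoxy member, +3.4 kcal/mol for the 2-pyridyl member; the difference reads +3.4 kcal/mol in the gas phase and +4.0 kcal/mol in the conductor-like model of toluene and so changes by 0.6 kcal/mol.

Within the class (545 counted pairs from 374 reactions), 0.4 kcal/mol is the median size of a difference's change, 2.3 kcal/mol that of a reaction energy's shift; in eight pairs out of ten the change is 0.8 kcal/mol or less; of 468 pairs with a lower member in the gas phase, that member is still the lower in the conductor-like model of toluene in 462, the other one in none, and the call is too close in 6; this pair was itself counted.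

Given a further pair from this class, no correction is applied: the difference in the gas phase is taken over in the conductor-like model of toluene, and eight times out of ten that misses by 0.8 kcal/mol or less; the ranking is kept in 462 of 468 ranked pairs; single reaction energies are shifted at least twice as much, 2.3 kcal/mol against 0.4 kcal/mol in the median; whether the continuum model is right in itself, these counts do not say.

This pair's own difference changes by 0.6 kcal/mol between the two settings, within the rule's 0.8 kcal/mol; and the methoxy member keeps the lower reaction energy from the gas phase to the conductor-like model of toluene.

How often such an estimate holds was counted on some computed cases of the class; for further cases it may hold less often.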